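In `C[Si:2](C)(C)[CH2:6][C:5](c1cccc(C#N)c1)=[O:4]>>C[Si:2](C)(C)[O:4][C:5](c1cccc(C#N)c1)=[CH2:6]`, Si2-O4 forms. In the same step, Si2-C6 breaks. The step drawn here, read from left to right, is a 1,3-shift of a silyl group from carbon to oxygen. The reactant is a neutral ketone. Its carbonyl carbon C5 carries a double bond to O4, a single bond to the methylene carbon C6 and a single bond to a benzene ring. That six-membered ring bears a cyano group meta to C5. Besides its bonds to C5 and Si2, C6 bears two hydrogens. Silicon Si2 carries three methyl groups, and C6 is its fourth substituent, so the reactant has a trimethylsilyl group on carbon. O4 is bonded to C5 alone. The reacting atoms run as a chain, Si2, C6, C5, O4, with the silicon at one end and the oxygen at the other. Two further bonds change in the same step: C6-C5 rises to a double bond, and C5-O4 drops to a single bond. The three methyl groups stay on Si2 throughout. The benzene ring stays on C5, and the ring and its cyano group are drawn alike on both sides, with no formal charge on either side. The product is a silyl enol ether. New in it are the Si2-O4 bond, which places the trimethylsilyl group on oxygen, and the C6-C5 double bond, which makes C6 a terminal methylene carbon. C5 now bears O4, C6 and the benzene ring. Both barriers are electronic energies in the gas phase, counted from the reactant at its lowest located minimum, on geometries from B3LYP-D3(BJ)/def2-SVP. From B3LYP-D3(BJ)/def2-SVP to ωB97M-V/def2-TZVP this step's barrier goes from 34.3 kcal/mol to 30.8 kcal/mol: by -3.5 kcal/mol. Eight of ten of the 118 steps of its class computed alike show a move between -4.1 kcal/mol and -2.7 kcal/mol, with a median of -3.5 kcal/mol: this step lies inside that span. Add the class's median to a barrier at B3LYP-D3(BJ)/def2-SVP: in eight of ten or more of these steps the sum lay within 0.8 kcal/mol of the barrier at ωB97M-V/def2-TZVP; on a next step of the class allow for as much. For this step too the sum came within the allowance: 30.8 kcal/mol, 0.0 kcal/mol from its barrier at ωB97M-V/def2-TZVP; without the median added the miss is 3.5 kcal/mol; this step is one of the 118 steps counted.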